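The bonds that have to be made and broken are named by the atom labels of the reaction as drawn, `C/C(c1cccnc1)=[C:3]1/[CH2:8][C:5](=O)[O:9]1>>CC(c1cccnc1)=[C:3]=[CH2:8].O=[C:5]=[O:9]`. The step drawn here, read from left to right, is a loss of carbon dioxide from a 4-alkylidene beta-lactone to an allene. The reactant, `C/C(=[C:3]1/[CH2:8][C:5](=O)[O:9]1)c1cccnc1`, contains a four-membered ring of three carbons and one oxygen, with C3, C8, C5 and O9 in that sequence around it. C3 is bonded to C8 and to the ring oxygen O9, and it also bears the alkylidene double bond outside the ring. The outer carbon of that double bond is unlabelled and carries a methyl group and a pyridine ring. The pyridine is joined through a ring carbon that has one further carbon between it and the ring nitrogen. C8 is a methylene carbon with two hydrogens and no other substituent. C5 is the carbonyl carbon of the lactone: it bears a doubly bonded oxygen outside the ring, and its ring neighbours are C8 and O9. Two bonds break, C8-C5 and O9-C3; they lie opposite each other in the ring and share no atom. C8-C3 rises to a double bond, and C5-O9 rises to a double bond. No bond to the methyl group or to the pyridine ring is among those that change. The products are the allene `[CH2:8]=[C:3]=C(C)c1cccnc1`, in which C3 stands between two double bonds and C8 is a terminal methylene, and `O=[C:5]=[O:9]`, in which C5 bears two doubly bonded oxygens. The geometries come from B3LYP-D3(BJ)/def2-SVP; the barriers, electronic energies in the gas phase, count from the reactant at its lowest located minimum. This step's barrier is 52.4 kcal/mol at M06-2X/def2-TZVP and 51.2 kcal/mol at ωB97M-V/def2-TZVP: it moves by -1.2 kcal/mol. Among the 39 steps of its class computed alike the median move is -1.1 kcal/mol; between -1.4 kcal/mol and -0.8 kcal/mol lie eight of ten: this step lies inside that span. In eight of ten or more of these steps the class's median, added to the barrier at M06-2X/def2-TZVP, gave the barrier at ωB97M-V/def2-TZVP to within 0.3 kcal/mol: on a next step of the class computed alike allow for that much. On this step itself 52.4 kcal/mol with the median added gives 51.3 kcal/mol, 0.1 kcal/mol from the 51.2 kcal/mol at ωB97M-V/def2-TZVP: within that allowance; without the median added the miss is 1.2 kcal/mol; this step is itself among the 39 steps counted.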